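`Fc1ccc([C:3]#[N+:6][CH2-:1])cc1.CS[C:8]#[CH:7]>>CS[C:8]1=[CH:7][C:3](c2ccc(F)cc2)=[N:6][CH2:1]1`

`Fc1ccc([C:3]#[N+:6][CH2-:1])cc1.CC[C:8]#[CH:7]>>CC[C:8]1=[CH:7][C:3](c2ccc(F)cc2)=[N:6][CH2:1]1`

The two reactions shown share their class: either one, taken from left to right as drawn, is a 1,3-dipolar cycloaddition of a nitrile ylide to an alkyne.

One group is swapped between the two drawings: the methylthio member has a methylthio group on C8, joined through sulfur, and the ethyl member has an ethyl group on C8, joined through its methylene carbon. The left-hand side of each reaction holds two molecules. One is the same nitrile ylide in both members, with a fluorophenyl ring on C3, a triple bond from C3 to N6, a positive charge on N6, and a negative charge on the methylene end C1. The other is a terminal alkyne, with hydrogen on C7 and a triple bond from C7 to C8. The right-hand side of each reaction holds one neutral molecule, with a five-membered ring made up of C1, N6, C3, C7 and C8. Two new bonds stand there, C3-C7 and C1-C8. No bond between two atoms is gone outright. C7-C8 drops to a double bond, and the triple bond from the ylide carbon to nitrogen is drawn double. The swapped group sits on C8 on both sides, directly on an atom whose bonds change; on the right-hand side that atom is a ring carbon.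

A difference of 1.0 kcal/mol or less is too close to call; above that, the lower reaction energy is the more negative or less positive one; reactants and products keep their gas-phase structures, and the solvent model is applied to these in a single-point calculation; for both members the reaction energy is taken between the separate, relaxed molecules of the two sides, right-hand side less left-hand side; the level B3LYP-D3(BJ)/def2-SVP and electronic energy are common to the four reaction energies.

In the gas phase the methylthio member shows a reaction energy of -97.3 kcal/mol, the ethyl member one of -93.3 kcal/mol, so that the methylthio member lies 4.0 kcal/mol lower.

The methylthio member's reaction energy in a conductor-like polarizable continuum model of acetonitrile amounts to -96.7 kcal/mol, the ethyl member's to -92.5 kcal/mol; the two differ by 4.2 kcal/mol, with the methylthio member the lower.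

Run the ethyl member's reaction forwards and the methylthio member's backwards, on paper: the energy of that exchange is the ethyl member's reaction energy less the methylthio member's.

The step from the gas phase to the conductor-like model of acetonitrile changes the reaction energy of the methylthio member by +0.6 kcal/mol and that of the ethyl member by +0.8 kcal/mol; that takes the difference from +4.0 kcal/mol to +4.2 kcal/mol: a change of 0.2 kcal/mol.

For 330 counted pairs from 305 reactions of the class, a pair's difference changes by a median of 0.3 kcal/mol, against 1.0 kcal/mol for a reaction energy alone, both as sizes; in eight pairs out of ten the change is 0.6 kcal/mol or less; for the 193 pairs that can be ranked in the gas phase, the ranking in the conductor-like model of acetonitrile is the same in 177, reversed in none and too close to call in 16; this pair is one of the pairs counted for the class.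

For one more pair from the class, no correction is applied: the difference in the gas phase is taken over in the conductor-like model of acetonitrile, and eight times out of ten that misses by 0.6 kcal/mol or less; the ranking is kept in 177 of 193 ranked pairs; one reaction energy alone shifts by 1.0 kcal/mol in the median, at least double the 0.3 kcal/mol of a difference; the accuracy of the continuum model is not what these counts test.

For this pair the rule is off by 0.2 kcal/mol, a miss within the 0.6 kcal/mol that covers eight pairs in ten; in the gas phase as in the conductor-like model of acetonitrile, the lower reaction energy belongs to the methylthio member.

How often such an estimate holds was counted on some computed cases of the class; for further cases it may hold less often.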